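The bonds to be made and broken are read from `[N-:3]=[N+:4]=[O:1].COC(=O)[C:7](CO)=[CH2:2]>>COC(=O)[C@@:7]1(CO)[O:1][N:4]=[N:3][CH2:2]1`: O1-C7 and N3-C2 are new on the product side, O1-N4 drops to a single bond, C7-C2 drops to a single bond, and no atom leaves its partner. The step drawn here, read from left to right, is a 1,3-dipolar cycloaddition of nitrous oxide to an alkene. The three-atom molecule on the left is drawn with N3 at one end, formally negative, N4 in the centre, formally positive, and O1 at the other end, doubly bonded to N4. Its partner is an alkene with a methylene end, C2, doubly bonded to C7. C7 carries two further groups: the methyl ester group, attached through its carbonyl carbon, and a hydroxymethyl group. On the right stands a single neutral molecule, a five-membered ring that runs from O1 through N4, N3, C2 and C7 and closes at O1. The formal charges on N3 and N4 are absent from it, and the ring has its one double bond between these two nitrogens. C7 now has four different neighbours: O1, C2, the ester carbon and the hydroxymethyl carbon. The product is drawn with one configuration at this centre. The comparison is of electronic energies in the gas phase; a reaction energy is the difference between the separate, relaxed molecules of the two sides; the geometries come from B3LYP-D3(BJ)/def2-SVP and stay the same at both levels. For this step the calculation gives a reaction energy of -2.5 kcal/mol at B3LYP/def2-SVP and of -7.2 kcal/mol at B3LYP-D3(BJ)/def2-SVP; that is a shift of -4.7 kcal/mol. Within the class, over 152 counted steps, the median shift is -5.1 kcal/mol, with eight of ten between -6.3 kcal/mol and -3.9 kcal/mol; among those counted, this step lies inside that span. On a further step of the class, the estimate of the reaction energy at B3LYP-D3(BJ)/def2-SVP is the value at B3LYP/def2-SVP less 5.1 kcal/mol, allowing 1.2 kcal/mol, that span's farthest reach from its median; it is the shift's spread that the margin measures: how near either level comes to the true value is another matter. This step by the rule: -2.5 kcal/mol less 5.1 kcal/mol comes to -7.6 kcal/mol; the value computed at B3LYP-D3(BJ)/def2-SVP is -7.2 kcal/mol, 0.4 kcal/mol away, inside the margin.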